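Which bonds have to be made and broken, and between which labelled atoms, in `CC[CH:8]=[C:7]=O.CC[C:4](C)=[C:3]=O>>CC[C@H:8]1[C:7](=O)[C@:4](C)(CC)[C:3]1=O`?

As drawn, from left to right, this step is a [2+2] cycloaddition of two ketenes to a cyclobutane-1,3-dione.

Two bonds form: C8-C3 and C7-C4. C8-C7 and C4-C3, the carbon-carbon double bonds of the two ketenes, each drop to a single bond. In the ketene on the left, C7 is the carbonyl carbon, double-bonded to oxygen, and C8 bears one hydrogen and an ethyl group. In the ketene on the right, C3 is the carbonyl carbon, and C4 bears a methyl group and an ethyl group. Each new bond joins the carbonyl carbon of one ketene to the substituted carbon of the other. The product ring has four carbons, in the sequence C8, C7, C4, C3, with C7 and C3 as its two ketone carbons. C8 and C4 are stereocentres in the product, each drawn with a defined configuration.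

Nothing was optimised in a solvent model: the gas-phase geometries are kept, and the energy in such a model is computed on them as they are; all barriers rest on electronic energies from B3LYP-D3(BJ)/def2-SVP; each barrier stands above the separated molecules. This step has a barrier of 17.1 kcal/mol in the gas phase and one of 13.6 kcal/mol in a conductor-like polarizable continuum model of toluene, and the shift is -3.5 kcal/mol. Taking the 51 counted steps of the class together, this change of medium moves the barrier by -2.5 kcal/mol in the median; -3.5 kcal/mol to -1.7 kcal/mol covers eight of ten steps; this step belongs to those counted and lies at the lower edge of that span. Where a further step of this class comes in, the barrier in the gas phase less 2.5 kcal/mol serves as the estimate of the one in the conductor-like model of toluene, in most cases within 1.0 kcal/mol, the farthest that the span runs from its median; such a margin leaves the continuum model's own error aside. For the step at hand, 17.1 kcal/mol less 2.5 kcal/mol gives 14.6 kcal/mol, and the calculation in the conductor-like model of toluene has 13.6 kcal/mol, and that leaves 1.0 kcal/mol, inside the margin; the barrier in the gas phase, left as it is, lies 3.5 kcal/mol from the value computed in the conductor-like model of toluene.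

How often such an estimate holds was counted on some computed cases of the class; for further cases it may hold less often.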